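In `CC(=O)[C:4]#[N+:8][N-:7]C` an acetyl group sits on C4 and a methyl group on N7. N8 stands between these two atoms and carries the formal positive charge, N7 carries the formal negative charge, and C4 is joined to N8 by a triple bond. In `FC(F)(F)[C:6]#[N:3]` a trifluoromethyl group sits on C6, and N3 is the bare end of a triple bond to C6. The step as a whole is drawn as `CC(=O)[C:4]#[N+:8][N-:7]C.FC(F)(F)[C:6]#[N:3]>>CC(=O)[c:4]1[n:8][n:7](C)[c:6](C(F)(F)F)[n:3]1`.

The step drawn here, read from left to right, is a 1,3-dipolar cycloaddition of a nitrile imine to a nitrile. The drawing names two bonds that form, C4-N3 and N7-C6. Each joins an end of one molecule to an end of the other: C4 and N7 are the ends of the three-atom chain of the nitrile imine, and N3 and C6 are the two atoms of the nitrile's triple bond. The new ring has five members, and it keeps all three groups: the acetyl group, the methyl group and the trifluoromethyl group stay on the atoms that bear them on the left. N8 and N3 stay bare on both sides.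

To follow the path in numbers, the level is B3LYP-D3(BJ)/def2-SVP in the gas phase and the energies are given in electronic energy, unless something else is named; a barrier is counted from the complex of the two partners. By bond order is meant the Wiberg bond order in the IAO basis. The atoms to watch are C4 with N3 and N7 with C6, the pairs that end up bonded. At 2% of the stretch of the path in which the bonds change the electronic energy at B3LYP-D3(BJ)/def2-SVP in the gas phase is 4.0 kcal/mol above the complex of the two partners, with C4-N3 at 2.60 Å (bond order 0.06), N7-C6 at 2.40 Å (0.10).

Where on this stretch does the transition state lie? The transition state lies at 30% of the stretch of the path in which the bonds change. How high is it? The calculation gives a barrier in electronic energy above the complex of the two partners at B3LYP-D3(BJ)/def2-SVP in the gas phase that comes to 6.3 kcal/mol, and beside it stands a barrier in electronic energy above the complex of the two partners at ωB97M-V/def2-TZVP//B3LYP-D3(BJ)/def2-SVP in the gas phase that comes to 8.6 kcal/mol.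

How far have C4-N3 and N7-C6 come by then? The two forming bonds have made 16% of their change in bond order at the transition state, on average: by that measure (under 40% early, over 60% late) it is early; where it lies on the way, in per cent of the stretch, is another measure.

Is one of the two bonds in front at that point? At the transition state, N7-C6 and C4-N3 are about equally far along.

Along the whole path, do C4-N3 and N7-C6 change together, or one after the other? Along the path N7-C6 and C4-N3 change together. Where does each of the two reach its midpoint? C4-N3 is half changed at 63% of the stretch of the path in which the bonds change, and N7-C6 is half changed at 62% of that stretch. The path has a single stage.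

Now the same two pairs of atoms come up again, C4 with N3 and N7 with C6. At 75% of the stretch of the path in which the bonds change the electronic energy at B3LYP-D3(BJ)/def2-SVP in the gas phase is 24.6 kcal/mol below the complex of the two partners, with C4-N3 at 1.75 Å (bond order 0.87), N7-C6 at 1.67 Å (0.86).

At 75% of that stretch the path is not yet at its end: the energy there lies 56.8 kcal/mol above the minimum at the product end of the path. The calculation finds a reaction energy in electronic energy between the minima at the two ends of the path at B3LYP-D3(BJ)/def2-SVP in the gas phase that comes to -81.4 kcal/mol.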